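Look at the groups on the reacting atoms in `Clc1cccc([C:8]2=[CH:7][CH2:1][CH2:5]2)c1>>Clc1cccc([C:8]([CH:7]=[CH2:1])=[CH2:5])c1`: an aryl ring stands on C8, and the other three reacting carbons carry hydrogens and no other substituent. The step drawn here, read from left to right, is an electrocyclic ring opening of a cyclobutene.

What is the reactant, then? You have `Clc1cccc([C:8]2=[CH:7][CH2:1][CH2:5]2)c1`, a four-membered carbon ring whose atoms are C8, C7, C1 and C5. C8 and C7 share the ring's double bond. C1 and C5 are the two methylene carbons of the ring, joined to each other by the single bond C1-C5.

What does each ring atom bear? C8 bears the aryl ring and has no hydrogen. C7 bears one hydrogen. C1 and C5 bear two hydrogens each. The aryl ring is a benzene ring with a chlorine in the meta position relative to its point of attachment. That chlorine stands on a carbon outside the reacting atoms, and the drawn benzene ring is the same on both sides of the arrow.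

Which bonds change? Follow the four ring bonds in turn. C1-C5 breaks. C1-C7 rises to a double bond. C8-C5 rises to a double bond. C7-C8 drops to a single bond. Notice that every one of these bonds joins atoms already bonded in the reactant, so no bond forms between atoms that were apart.

And what is new in `[CH2:1]=[CH:7][C:8](=[CH2:5])c1cccc(Cl)c1`? The four-membered ring is gone, and you now have an open chain running C1, C7, C8, C5, with two double bonds, methylene groups at both ends and the aryl ring on the inner carbon C8.

Barriers from the reactant at its lowest located minimum, in electronic energy, in the gas phase, on geometries optimised at B3LYP-D3(BJ)/def2-SVP. Between M06-2X/def2-TZVP and ωB97M-V/def2-TZVP this step's barrier moves by 0.0 kcal/mol: from 37.1 kcal/mol to 37.1 kcal/mol. The 208 steps of its class computed alike show +0.3 kcal/mol in the median for that change, eight of ten between 0.0 kcal/mol and +0.9 kcal/mol: this step lies at the lower edge of that span. The class's median move, +0.3 kcal/mol, is small: what counts on a next step of this class computed alike is the allowance: the barrier at M06-2X/def2-TZVP with the median added came within 0.6 kcal/mol of the barrier at ωB97M-V/def2-TZVP in eight of ten or more of these steps. Tried on this step: 37.4 kcal/mol expected, 37.1 kcal/mol found at ωB97M-V/def2-TZVP: off by 0.3 kcal/mol, inside the allowance.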